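`CS(=O)(=O)[N:3]=[N+:2]=[N-:6].C[Si](C)(C)[C:4]#[CH:9]`

Two bonds have to be made, N3-C9 and N6-C4, and I read them straight off the drawing: `CS(=O)(=O)[N:3]=[N+:2]=[N-:6].C[Si](C)(C)[C:4]#[CH:9]>>C[Si](C)(C)[c:4]1[n:6][n:2][n:3](S(C)(=O)=O)[cH:9]1`. No bond is drawn as breaking. C9-C4 is a triple bond on the left and a ring bond on the right. N2-N6 is the end link of the azide chain on the left and a ring bond on the right. I walk the new ring atom by atom: C4, N6, N2, N3, C9, and back to C4. The product holds a five-membered ring. The trimethylsilyl group stays on C4 and the methylsulfonyl group stays on N3.

The step drawn here, read from left to right, is a 1,3-dipolar cycloaddition of an azide to an alkyne.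

I commit to one set of structures now. The saddle point and the minima on both sides were optimised at B3LYP-D3(BJ)/def2-SVP, and every other level is a single point on those structures. How high is the barrier to this ring? How far does that number differ from one level to the next? How much energy does the whole step release? The level is B3LYP-D3(BJ)/def2-SVP in the gas phase, the energies are given in electronic energy and a barrier is counted from the separated molecules, unless something else is named.

I take the shifts before any barrier. I begin with the two levels that share a basis set. In electronic energy in the gas phase, the change from B3LYP-D3(BJ)/def2-SVP to B3LYP/6-31G(d)//B3LYP-D3(BJ)/def2-SVP raises the barrier, counted from the separated molecules, by 5.9 kcal/mol. The second of that pair comes next. In electronic energy in the gas phase, the change from B3LYP-D3(BJ)/def2-SVP to B3LYP-D3(BJ)/6-31G(d)//B3LYP-D3(BJ)/def2-SVP moves the barrier, counted from the separated molecules, by 1.0 kcal/mol: the two values count as about the same. Now I leave that basis set and change the functional as well. In electronic energy in the gas phase, the change from B3LYP-D3(BJ)/def2-SVP to M06-2X/def2-TZVP//B3LYP-D3(BJ)/def2-SVP raises the barrier, counted from the separated molecules, by 8.8 kcal/mol. One level remains. In electronic energy in the gas phase, the change from B3LYP-D3(BJ)/def2-SVP to ωB97X-D/def2-TZVP//B3LYP-D3(BJ)/def2-SVP raises the barrier, counted from the separated molecules, by 8.7 kcal/mol.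

With the shifts written down, I turn to the barriers themselves. Level after level on the same structures (the saddle point and the minima on both sides, from B3LYP-D3(BJ)/def2-SVP), the barrier in electronic energy above the separated molecules in the gas phase reads 11.1 kcal/mol at B3LYP-D3(BJ)/def2-SVP, 17.0 kcal/mol at B3LYP/6-31G(d), 10.1 kcal/mol at B3LYP-D3(BJ)/6-31G(d), 19.9 kcal/mol at M06-2X/def2-TZVP and 19.8 kcal/mol at ωB97X-D/def2-TZVP.

Now the far end of the path. I set the product against the starting molecules and keep the order of levels I have used so far, with the geometry's own level at the head. At the head stands a -62.5 kcal/mol reaction energy between the separate, relaxed molecules of the two sides, in electronic energy at B3LYP-D3(BJ)/def2-SVP in the gas phase. Next I write down a -56.2 kcal/mol reaction energy between the separate, relaxed molecules of the two sides, in electronic energy at B3LYP/6-31G(d)//B3LYP-D3(BJ)/def2-SVP in the gas phase. Beside it I set a -62.9 kcal/mol reaction energy between the separate, relaxed molecules of the two sides, in electronic energy at B3LYP-D3(BJ)/6-31G(d)//B3LYP-D3(BJ)/def2-SVP in the gas phase. The next line of my working holds a -57.0 kcal/mol reaction energy between the separate, relaxed molecules of the two sides, in electronic energy at M06-2X/def2-TZVP//B3LYP-D3(BJ)/def2-SVP in the gas phase. I close with a -59.6 kcal/mol reaction energy between the separate, relaxed molecules of the two sides, in electronic energy at ωB97X-D/def2-TZVP//B3LYP-D3(BJ)/def2-SVP in the gas phase.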